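`[CH:4]#[N+:5][S-:2].CC(=O)c1ccc([C:1]#[CH:9])cc1>>CC(=O)c1ccc(-[c:1]2[cH:4][n:5][s:2][cH:9]2)cc1`

`C[C:4]#[N+:5][S-:2].CC(=O)c1ccc([C:1]#[CH:9])cc1>>CC(=O)c1ccc(-[c:1]2[c:4](C)[n:5][s:2][cH:9]2)cc1`

Taken from left to right as drawn, the one reaction is a 1,3-dipolar cycloaddition of a nitrile sulfide to an alkyne and so is the other.

The hydrogen member and the methyl member share their alkyne on the left-hand side: C1 and C9 are joined by a triple bond, C9 carries a hydrogen atom, and C1 carries a benzene ring with an acetyl group at the para position. Beside the alkyne stands the nitrile sulfide, a chain of the three atoms C4, N5 and S2, with a triple bond between C4 and N5, a formal positive charge on N5 and a formal negative charge on S2. The right-hand side of each reaction is one molecule, with a five-membered ring of the atoms C1, C4, N5, S2 and C9 and no formal charges. Two new bonds stand there in both members: C4-C1 forms, and S2-C9 forms. Neither triple bond remains; C4 and N5 are bonded as ring neighbours, and so are C1 and C9. No atom leaves either reaction. The changed group is the one on C4: a hydrogen atom in the hydrogen member, a methyl group in the methyl member. On the left-hand side this group sits directly on C4, the end carbon of the nitrile sulfide. On the right-hand side it sits directly on C4 again, a ring carbon between C1 and N5.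

A difference of 1.0 kcal/mol or less is too close to call; above that, the lower reaction energy is the more negative or less positive one; reactants and products keep their gas-phase structures, and the solvent model is applied to these in a single-point calculation; either member's reaction energy is a difference between the separate, relaxed molecules of the two sides: right-hand side less left-hand side; the reaction energies compared are electronic ones, from the single level B3LYP-D3(BJ)/def2-SVP.

The hydrogen member's reaction energy in the gas phase amounts to -83.6 kcal/mol, the methyl member's to -78.6 kcal/mol, so that the hydrogen member lies 5.0 kcal/mol lower.

Taken in a conductor-like polarizable continuum model of acetonitrile, the reaction energy is -80.4 kcal/mol in the hydrogen member's case and -73.5 kcal/mol in the methyl member's; the difference comes to 6.9 kcal/mol, and the lower value belongs to the hydrogen member.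

Subtracting the hydrogen member's reaction energy from the methyl member's gives the energy of a formal exchange: the methyl member's reaction forwards, the hydrogen member's backwards.

Between the gas phase and the conductor-like model of acetonitrile the shifts in reaction energy are +3.2 kcal/mol for the hydrogen member, +5.1 kcal/mol for the methyl member; with its sign, the difference is +5.0 kcal/mol before and +6.9 kcal/mol after the change, 1.9 kcal/mol apart.

Within the class (363 counted pairs from 281 reactions), one reaction energy shifts by 3.5 kcal/mol and a pair's difference by 0.4 kcal/mol (median sizes); in eight pairs out of ten the difference changes by 1.0 kcal/mol at most; for the 186 pairs that can be ranked in the gas phase, the ranking in the conductor-like model of acetonitrile is the same in 168, reversed in 6 and too close to call in 12; this pair is part of that count.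

If a further pair from the class is to be judged, the difference in the conductor-like model of acetonitrile can be put equal to the one in the gas phase, a rule that is off by 1.0 kcal/mol or less eight times out of ten; of the 186 ranked pairs the ranking survives in 168; single reaction energies are shifted at least twice as much, 3.5 kcal/mol against 0.4 kcal/mol in the median; agreement between the two settings is counted; the accuracy of the continuum model is a separate matter.

The rule, applied to this pair, misses by 1.9 kcal/mol, outside the 1.0 kcal/mol allowed; the ranking is the same both times: the hydrogen member lies lower in the gas phase and in the conductor-like model of acetonitrile.

How often such an estimate holds was counted on some computed cases of the class; for further cases it may hold less often.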